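Look at the bonds that have to be made and broken in `[CH:2]#[N+:1][NH-:7].c1ccc([C:5]#[CH:4])nc1>>c1ccc(-[c:5]2[cH:2][n:1][nH:7][cH:4]2)nc1`. What has to be made? Two new bonds, C2-C5 and N7-C4. What has to be broken? Read the two sides and you find that no bond breaks outright: every atom joined to a neighbour on the left stays joined to that neighbour on the right. As drawn, from left to right, this step is a 1,3-dipolar cycloaddition of a nitrile imine to an alkyne.

Now take the partners one at a time. The nitrile imine is `[CH:2]#[N+:1][NH-:7]`, a chain of three heavy atoms, C2, N1 and N7. C2 is a carbon end with one hydrogen, tied to N1 by a triple bond. N1 stands in the middle and carries the formal positive charge. N7 is the other end, with one hydrogen and the formal negative charge. What else sits on this chain? Nothing: hydrogen is the sole substituent at both ends.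

The alkyne is `c1ccc([C:5]#[CH:4])nc1`. Its triple bond runs between C5 and C4. C4 is the terminal carbon and bears one hydrogen. C5 bears a pyridine ring, attached through the ring carbon next to the ring nitrogen, and that nitrogen stands two bonds away from C5.

Which end meets which? The labels tell you: C2 of the nitrile imine meets C5, the carbon with the pyridine ring, and N7 meets C4, the carbon with the hydrogen.

What comes out is `c1ccc(-[c:5]2[cH:2][n:1][nH:7][cH:4]2)nc1`. Walk round its new five-membered ring: C5, C2, N1, N7, C4, and back to C5. N1 and N7 are neighbours in it. N7 keeps its hydrogen, C2 and C4 keep theirs, N1 bears none, and C5 keeps the pyridine ring. The product is drawn with no formal charges. And the two triple bonds? C2-N1 and C5-C4 are drawn triple on the left, and on the right each is a bond of the new ring.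

At the saddle point the reacting atoms C2, N1, N7, C4 and C5 form a ring of five atoms. Where on the path does that saddle point lie, and where does this step stand among its like?

A bond's progress is the share made of its change in Wiberg bond order from end to end of the path; the energies, electronic, in the gas phase, at B3LYP-D3(BJ)/def2-SVP, count from the complex of the two partners. The barrier comes to 13.5 kcal/mol, the reaction energy to -103.4 kcal/mol. The saddle point in numbers: C2-C5 2.31 Å (bond order 0.21) and N7-C4 2.47 Å (bond order 0.19). 16%: so far, on the mean, the two forming bonds have come at the saddle point; over 149 steps of the class, computed alike, the median is 15%, and the middle eight tenths run from 13% to 17%: this step lies at the upper edge of that span, within a point of its end. Of these steps the half with a reaction energy of -107.9 kcal/mol or under has its saddle points at a median of 14%, the other half at 16%: 2 points apart, the more downhill half the less far along, but step by step the tie is weak (a correlation of +0.44 between reaction energy and progress; under +0.50): in this class the two halves do not part clearly; this step is of the less downhill half. Beside two other classes computed alike, from the most downhill on, each with its median reaction energy and the median of how far the bonds have come at its saddle points: this step's class, 149 steps: -107.9 kcal/mol, 15%; a [2+2] cycloaddition of two ketenes to a cyclobutane-1,3-dione, 68 steps: -27.8 kcal/mol, 39%; a 1,3-shift of a silyl group from nitrogen to oxygen, 46 steps: +9.2 kcal/mol, 51%. Eight of ten or more of the steps of this step's class keep within 2 points of its median; allow for as much on a next step of the class.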